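`C[C@@H:8]1[CH:5]=[C:6](c2cccc([N+](=O)[O-])c2)[CH2:1][S:4]1(=O)=O>>C/[CH:8]=[CH:5]/[C:6](c1cccc([N+](=O)[O-])c1)=[CH2:1].O=[S:4]=O`

`CC(=O)OC[C:6]1=[CH:5][C@H:8](C)[S:4](=O)(=O)[CH2:1]1>>CC(=O)OC[C:6](/[CH:5]=[CH:8]/C)=[CH2:1].O=[S:4]=O`

As drawn, from left to right, either reaction is a cheletropic loss of sulfur dioxide from a 3-sulfolene to a diene.

One group separates the two starting molecules: C6 carries a benzene ring bearing a nitro group in the 3-nitrophenyl member, and a methylene carbon bearing an acetate ester oxygen in the acetoxymethyl member. The remainder of the drawing is shared. Each molecule is a five-membered ring of S4, C1, C6, C5 and C8. S4 carries two oxygens, C1 is a methylene carbon, C5 carries one hydrogen, and C8 carries one hydrogen and a methyl group. The ring's double bond joins C5 and C6.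

In both reactions, two bonds break, C8-S4 and C1-S4, and both belong to S4. No bond forms between atoms that were unbonded. In the carbon chain, C8-C5 rises to a double bond, C6-C1 rises to a double bond, and C5-C6 drops to a single bond.

The varied group stands on neither breaking bond. Its carbon neighbour C6 is bonded directly to C1, an end of the breaking C1-S4 bond, and it is also an end of two bonds in the chain that change from double to single or from single to double. C6 keeps all three of its neighbours.

The products are sulfur dioxide, made up of S4 and its two oxygens, and an open-chain diene running C1, C6, C5, C8, with the varied group on C6 and the methyl group on C8.

Every barrier below is an electronic energy at B3LYP-D3(BJ)/def2-SVP; for either member a barrier is the height above the reactant at its lowest located minimum; no structure is optimised anew in the solvent model: the geometries are the gas-phase ones; which barrier is the lower is said only for gaps over 1.0 kcal/mol. The 3-nitrophenyl member's barrier stands at 19.0 kcal/mol and the acetoxymethyl member's at 16.2 kcal/mol in the gas phase: the two lie 2.8 kcal/mol apart, and the acetoxymethyl member has the lower barrier. The 3-nitrophenyl member comes to a barrier of 19.7 kcal/mol in a conductor-like polarizable continuum model of toluene, the acetoxymethyl member to one of 17.6 kcal/mol, a gap of 2.1 kcal/mol with the acetoxymethyl member as the lower. From the gas phase to the conductor-like model of toluene the 3-nitrophenyl member's barrier moves by +0.7 kcal/mol and the acetoxymethyl member's by +1.4 kcal/mol; taken as the acetoxymethyl member's barrier less the 3-nitrophenyl member's, the gap is -2.8 kcal/mol in the gas phase and -2.1 kcal/mol in the conductor-like model of toluene, a move of 0.7 kcal/mol. Taking the counted pairs of the class together, 397 pairs of 293 reactions, the same change of medium moves a barrier by 0.6 kcal/mol in the median and a pair's gap by 0.4 kcal/mol, sizes without sign; eight of ten gaps move by 0.8 kcal/mol or less; 225 of the pairs have a gap that is called in the gas phase: in the conductor-like model of toluene the order is kept in 197 of these, turned round in none and too close to call in 28; this pair is one of those counted. When a further pair of the class is taken up, carry the gap over from the gas phase to the conductor-like model of toluene unchanged and allow 0.8 kcal/mol, which covers eight cases of ten; a single barrier moves further, though by less than twice as much: 0.6 kcal/mol in the median against 0.4 kcal/mol; what is counted is how the change of medium carries through a pair, not the error of the continuum model. For this pair the gap's move is 0.7 kcal/mol: within the 0.8 kcal/mol of eight in ten; the order of the two holds, with the acetoxymethyl member the lower in the gas phase as in the conductor-like model of toluene.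

How often such an estimate holds was counted on some computed cases of the class; for further cases it may hold less often.

Outside that comparison, on the same geometries, the more reliable ωB97M-V/def2-TZVP gives gas-phase barriers of 32.0 kcal/mol for the 3-nitrophenyl member and 30.7 kcal/mol for the acetoxymethyl member. In toluene, by the same solvent shifts as above, they become 32.7 kcal/mol for the 3-nitrophenyl member and 32.1 kcal/mol for the acetoxymethyl member, so there the two barriers are too close to rank.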